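`C(c1c(C)nc(s1)Nc1[n:4][c:6]([N:9]2[CH2:2][CH2:8][N:1]([OH:5])[CH2:3][CH2:7]2)c2c(N(CC2)Cc2ccccn2)n1)(=O)OCC`

A pyrimidine fused along one edge to a partly saturated nitrogen ring forms the core of the molecule. The nitrogen of the fused ring carries a methylene link to a pyridine. An amine nitrogen bridges the pyrimidine to a thiazole, which bears a methyl group and an ethyl ester. A piperazine sits on C6 of the pyrimidine, attached through N9, and the opposite ring nitrogen, N1, carries the hydroxyl oxygen O5. The structure is `C(c1c(C)nc(s1)Nc1[n:4][c:6]([N:9]2[CH2:2][CH2:8][N:1]([OH:5])[CH2:3][CH2:7]2)c2c(N(CC2)Cc2ccccn2)n1)(=O)OCC`. The moving part is the piperazine itself, the ring C7-C3-N1-C8-C2-N9, closed by the bond between N9 and C7. What happens here is a piperazine ring passing out of its chair. The chair is the one in which O5 on N1 is equatorial. A neural network potential named OrbMol v2 gave energies and geometries.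

The forecaster took the ordinary chair-to-twist-boat change of a saturated ring as the reference and reasoned that shorter carbon-nitrogen bonds tightened the torsions, while the absence of axial hydrogens on the ring nitrogens removed eclipsing pairs and pulled both energies a little below that reference. N9, attached to the electron-poor fused pyrimidine and flattened by conjugation, appeared to have softened ring torsions, and the forecaster judged that the ring paid less to pass through eclipsed geometry as long as the aryl plane stayed conjugated. The methylene of the neighbouring fused ring crowded the ring carbons beside N9, but that strain was present in the chair as well, and only a small net effect was expected. N1 was taken to stay pyramidal, with its hydroxyl oxygen pseudo-equatorial along the path and the repulsion between the lone pairs on N1 and O5 little changed. In the twist-boat N1 and N9 came closer, and the forecaster saw little stabilisation in a weak contact between the hydroxyl and the delocalised N9. The remote ester, thiazole and pyridine groups were counted as spectators. On these grounds the forecaster committed to a barrier just below the reference value and a twist-boat about where the reference placed its product.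

A chair stands at the start and a twist-boat at the end. At the top of the barrier the total pucker of the ring comes to 0.63 Å; it is 0.58 Å in the chair and 0.75 Å in the twist-boat. In the chair the sum of the three bond angles at N1 is about 330°, at the top of the barrier 327°, in the twist-boat about 330°. The group joined through C6-N9 turns as well, and the tilt about C6-N9, counted from flat, measures about 15° at the top of the barrier. Barriers count from the starting minimum, as gas-phase electronic energy. The path out of the chair crosses an 8.0 kcal/mol barrier. The barrier rests on a single initial conformer. The step ends 6.7 kcal/mol above its start. The twist-boat is held by a barrier of 1.3 kcal/mol for the way back. The potential mimics ωB97M-V in def2-TZVPD. The guess for the barrier, 9.8 kcal/mol, turned out 1.8 kcal/mol too high. On end minus start the forecaster named 5.2 kcal/mol, which is 1.5 kcal/mol too low. Other ways out of this chair, and the other chair, were not computed.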